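Notes on `COC(=O)[C:6]1=[C:2](OC)[C@@H:8]2CC[C@H:4]1[C:5]2=[O:7]>>COC(=O)[C:6]1=[CH:4]CC[CH:8]=[C:2]1OC.[C-:5]#[O+:7]`, bonds to make and break. C8-C5 breaks and C4-C5 breaks, both in the same step. C8-C2 rises to a double bond. C6-C4 rises to a double bond. C2-C6 drops to a single bond. C5-O7 rises to a triple bond. Nothing forms between atoms that start unbonded, so all six changes sit on bonds already drawn in `COC(=O)C1=C(OC)[C@@H]2CC[C@H]1C2=O`.

Now the frame, atom by atom. C8 and C4 are the two bridgeheads, each with one hydrogen. Three bridges join them: C2 and C6 with the ring double bond, two methylene carbons, and the single carbon C5, a ketone carbon with O7 on it. The methoxy group stands on C2, and the methyl ester group stands on C6. The ketone bridge is tied at both ends to bridgehead carbons, so getting it out means giving up both C8-C5 and C4-C5.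

C5 leaves with O7 as carbon monoxide, `[C-]#[O+]`. What stays behind is the six-membered ring of C2, C6, C4, the two methylene carbons and C8, which is `COC(=O)[C:6]1=[CH:4]CC[CH:8]=[C:2]1OC`. Note for later: the double bonds of that ring run C8-C2 and C6-C4, with C2-C6 as the single bond between them, a conjugated diene. The methoxy and ester groups stay where they were, now on the two inner carbons of the diene. Each bridgehead carbon has turned into an alkene carbon that keeps its hydrogen. The two methylene carbons have no bond change of their own; they only tie C4 to C8.

Each number in a solvent rests on single points at the gas-phase geometries, in electronic energy at B3LYP-D3(BJ)/def2-SVP, and is set against the gas phase; the barrier is counted from the minimum at the reactant end of the path; up to 0.5 kcal/mol counts as about the same. For this extrusion of carbon monoxide the calculation finds a barrier of 35.8 kcal/mol in the gas phase. Acetonitrile raises the barrier by 2.9 kcal/mol in the conductor-like model and raises it by 3.9 kcal/mol in SMD. Toluene raises the barrier by 1.6 kcal/mol in the conductor-like model and raises it by 2.4 kcal/mol in SMD. Of the two solvents in the conductor-like model, acetonitrile gives the higher barrier, by 1.3 kcal/mol. The charges are IAO charges. The labelled atoms are the methoxy-bearing C2, the ester-bearing C6, the bridgeheads C8 and C4, and the ketone carbon C5 with its oxygen O7; at them C8-C5 breaks, C4-C5 breaks, C8-C2 rises to a double bond, C6-C4 rises to a double bond, C2-C6 drops to a single bond and C5-O7 rises to a triple bond. The labelled atoms bear 0.43 e less charge, whatever its sign, at the transition state than at the reactant end of the path. Of every 100 steps computed alike whose labelled atoms bear over 0.10 e less charge, signs aside, at the transition state, acetonitrile in the conductor-like model lowers the barrier in 31, leaves it about the same in 36 and raises it in 33: this step is one of the 33 with the higher barrier; in SMD acetonitrile raises this step's barrier.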